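`C[N+:2](=[CH2:5])[N-:1]C(=O)C(F)(F)F.C[C:4]#[C:8]c1ccco1`

How high is the barrier of this step, and is there just one number for it?

There are several correct numbers, so let us take them patiently, beginning with the molecules. On one partner, N2 is formally positive and carries a methyl group and a methylene end, C5. Its neighbour N1 is formally negative and bears a trifluoroacetyl group. On the other partner, the triple bond C4-C8 has a methyl group on C4 and a furan ring on C8.

Here is the step as drawn: `C[N+:2](=[CH2:5])[N-:1]C(=O)C(F)(F)F.C[C:4]#[C:8]c1ccco1>>C[N:2]1[CH2:5][C:4](C)=[C:8](c2ccco2)[N:1]1C(=O)C(F)(F)F`.

Two bonds form, C5-C4 and N1-C8. C5-N2 drops to a single bond, and C4-C8 drops to a double bond. The product holds a five-membered ring with its two nitrogens side by side.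

The step drawn here, read from left to right, is a 1,3-dipolar cycloaddition of an azomethine imine to an alkyne.

Now think about what the structures alone suggest. The forecaster pictured a single transition state. It judged the dipole fairly reactive. It reasoned that C5 should be electrophilic and that N1 should be nucleophilic. The trifluoroacetyl group was expected to slow that nucleophilic end slightly. The furan ring should stabilise the charge developing along the alkyne. The internal alkyne was thought to cost some bending energy.

The forecaster also thought about the energy of the whole step. It argued that two new sigma bonds should replace two pi bonds and that the dipole should lose its charge separation. It expected weaker delocalisation at N1 and lost conjugation at the furan ring to offset part of this, but it was mistaken to count that conjugation as lost, since the furan ring stays conjugated with the C4-C8 double bond in the drawn product.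

Now we need a number, and every number needs a stated setting. The setting, unless another is named: electronic energy, ωB97M-V/def2-TZVP//B3LYP-D3(BJ)/def2-SVP, the gas phase, with a barrier measured from the separated molecules. For this step the calculation gives a 13.8 kcal/mol barrier in electronic energy above the separated molecules at ωB97M-V/def2-TZVP//B3LYP-D3(BJ)/def2-SVP in the gas phase. The blind forecast of 15.0 kcal/mol for the barrier in electronic energy above the separated molecules at ωB97M-V/def2-TZVP//B3LYP-D3(BJ)/def2-SVP in the gas phase turned out 1.2 kcal/mol too high, which counts as a hit.

What happens when we vary the method for the energy? Keeping the structures of the saddle point and of the minima on both sides as B3LYP-D3(BJ)/def2-SVP gave them, the barrier in electronic energy above the separated molecules in the gas phase is 6.0 kcal/mol at B3LYP-D3(BJ)/def2-SVP, 10.3 kcal/mol at B3LYP-D3(BJ)/def2-TZVP, 10.2 kcal/mol at M06-2X/6-31G(d), 12.3 kcal/mol at ωB97X-D/6-311+G(d,p) and 13.8 kcal/mol at ωB97M-V/def2-TZVP.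

Each of these can also be read as a shift from the method that supplied the geometries. The first comparison keeps the functional: set against B3LYP-D3(BJ)/def2-SVP, B3LYP-D3(BJ)/def2-TZVP//B3LYP-D3(BJ)/def2-SVP raises the barrier, counted from the separated molecules, by 4.3 kcal/mol; both barriers are in electronic energy in the gas phase. The second changes functional and basis alike: set against B3LYP-D3(BJ)/def2-SVP, M06-2X/6-31G(d)//B3LYP-D3(BJ)/def2-SVP raises the barrier, counted from the separated molecules, by 4.2 kcal/mol; both barriers are in electronic energy in the gas phase. The third changes both again: set against B3LYP-D3(BJ)/def2-SVP, ωB97X-D/6-311+G(d,p)//B3LYP-D3(BJ)/def2-SVP raises the barrier, counted from the separated molecules, by 6.3 kcal/mol; both barriers are in electronic energy in the gas phase.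

The medium is the last thing varied here. Going from the gas phase to a conductor-like polarizable continuum model of acetonitrile at B3LYP-D3(BJ)/def2-SVP, in electronic energy, raises the barrier, counted from the separated molecules, by 1.6 kcal/mol, and going from the gas phase to the SMD (solvation model based on density) continuum model of acetonitrile at B3LYP-D3(BJ)/def2-SVP, in electronic energy, raises the barrier, counted from the separated molecules, by 1.3 kcal/mol.

Finally, let us see where the step leads. The step comes with a reaction energy that comes to -56.8 kcal/mol in electronic energy between the separate, relaxed molecules of the two sides at ωB97M-V/def2-TZVP//B3LYP-D3(BJ)/def2-SVP in the gas phase. The blind forecast of -58.0 kcal/mol for the reaction energy in electronic energy between the separate, relaxed molecules of the two sides at ωB97M-V/def2-TZVP//B3LYP-D3(BJ)/def2-SVP in the gas phase turned out 1.2 kcal/mol too low, which counts as a hit. The path closes with a reaction energy that comes to -49.6 kcal/mol in electronic energy between the minima at the two ends of the path at ωB97M-V/def2-TZVP//B3LYP-D3(BJ)/def2-SVP in the gas phase. The same path has a reaction energy that comes to -46.6 kcal/mol in electronic energy between the minima at the two ends of the path at B3LYP-D3(BJ)/def2-SVP in the gas phase.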